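Student: In `[N-:2]=[N+:3]=[O:6].COB(OC)[C:8]#[CH:7]>>COB(OC)[c:8]1[o:6][n:3][n:2][cH:7]1`, which bonds have to change, and how high is the barrier for this step?

Tutor: Two bonds have to be made, O6-C8 and N2-C7, while O6-N3 drops to a single bond and the triple bond C8-C7 becomes a double bond. The step drawn here, read from left to right, is a 1,3-dipolar cycloaddition of nitrous oxide to an alkyne. Nitrous oxide, `[N-:2]=[N+:3]=[O:6]`, is drawn as a chain of three atoms, N2, N3 and O6, with a formal negative charge on the end atom N2 and a formal positive charge on the central atom N3. The alkyne, `COB(OC)[C:8]#[CH:7]`, has a terminal carbon, C7, that carries one hydrogen, and a second carbon, C8, that carries a boron atom with two methoxy groups on it. The product, `COB(OC)[c:8]1[o:6][n:3][n:2][cH:7]1`, has a new five-membered ring of O6, N3, N2, C7 and C8, and it carries no formal charges: C8 now bears O6 and the boron, and C7 bears N2 and its hydrogen.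

Both barriers are electronic energies in the gas phase, counted from the separated molecules, on geometries from B3LYP-D3(BJ)/def2-SVP. This step's barrier reads 21.0 kcal/mol at B3LYP-D3(BJ)/def2-SVP and 27.5 kcal/mol at ωB97M-V/def2-TZVP, a move by +6.5 kcal/mol. Its class, 119 steps computed alike, has a median of +5.5 kcal/mol for that change, with eight of ten from +5.1 kcal/mol to +5.8 kcal/mol: this step lies over the upper end of that span. What carries over to a next step computed alike is the barrier at B3LYP-D3(BJ)/def2-SVP plus the class's median, with an allowance of 0.4 kcal/mol, as an estimate of the barrier at ωB97M-V/def2-TZVP: in the class itself that held for eight of ten or more of the steps. Left as it stands, this step's 21.0 kcal/mol at B3LYP-D3(BJ)/def2-SVP lies 6.5 kcal/mol from its barrier at ωB97M-V/def2-TZVP; the sum with the median, 26.5 kcal/mol, is 1.0 kcal/mol off, outside the allowance. This step belongs to the 119 steps counted.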